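The bonds to make and break carry their atom labels in `C[N:6]([C:7](CC#N)=[O:5])[Si:2](C)(C)C>>C/[N:6]=[C:7](\CC#N)[O:5][Si:2](C)(C)C`. As drawn, from left to right, this step is a 1,3-shift of a silyl group from nitrogen to oxygen. Si2-O5 is the bond to make and Si2-N6 is the bond to break. Two other bonds change their order: N6-C7 rises to a double bond, and C7-O5 drops to a single bond.

The starting material, `C[N:6]([C:7](=[O:5])CC#N)[Si:2](C)(C)C`, is a tertiary amide with silicon on its nitrogen. N6 carries three groups: a methyl group, the trimethylsilyl group through Si2, and the carbonyl carbon C7. Besides N6, C7 carries the carbonyl oxygen O5 and a cyanomethyl group, which is a methylene carbon joined to a cyano group. O5 has C7 as its one neighbour in this structure. Si2 carries three methyl groups, and all three stay on it from one side of the arrow to the other. N6 and O5 are both bonded to C7, so the silicon stays within one unit of three atoms.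

Nothing changes out on the side chain. The bond from C7 to the methylene carbon stays as drawn, the cyano group stays as drawn, and no hydrogen moves. Both structures are neutral, with no formal charge on any atom, and the two are isomers.

The product, `C/[N:6]=[C:7](\CC#N)[O:5][Si:2](C)(C)C`, is a silyl imidate. O5 now bears the trimethylsilyl group, and N6 now bears only its methyl group and the double bond to C7.

Gas phase, electronic energies, barriers from the reactant at its lowest located minimum; the geometries come from B3LYP-D3(BJ)/def2-SVP. From B3LYP/def2-SVP to B3LYP-D3(BJ)/def2-SVP this step's barrier goes from 18.9 kcal/mol to 19.9 kcal/mol: by +1.0 kcal/mol. Among the 137 steps of its class computed alike the median move is +1.0 kcal/mol; between +0.6 kcal/mol and +1.5 kcal/mol lie eight of ten: this step lies inside that span. A next step of this class computed alike: its barrier at B3LYP/def2-SVP plus the class's median, give or take 0.5 kcal/mol, is what to expect at B3LYP-D3(BJ)/def2-SVP: it held in eight of ten or more of these steps. For this step too the sum came within the allowance: 19.9 kcal/mol, 0.0 kcal/mol from its barrier at B3LYP-D3(BJ)/def2-SVP; without the median added the miss is 1.0 kcal/mol; this step is one of the 137 steps counted.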